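Groups on the reacting atoms in `C[C@H:8]1[CH:5]=[C:1](c2ccccc2)[CH2:6][S:2]1(=O)=O>>C/[CH:8]=[CH:5]/[C:1](c1ccccc1)=[CH2:6].O=[S:2]=O`: S2 carries two oxygens, C8 a methyl group and one hydrogen, C6 two hydrogens, C5 one hydrogen, and C1 a phenyl group. The step drawn here, read from left to right, is a cheletropic loss of sulfur dioxide from a 3-sulfolene to a diene. Left side, one molecule: a five-membered ring of one sulfur and four carbons, with one double bond in the ring. Reading the connections once: S2 is bonded to C8 and to C6, C8 to C5, C5 doubly to C1, and C1 to C6. Note that C8 is a stereocentre as drawn. Right side, two separate molecules: the open-chain diene `[CH2:6]=[C:1](/[CH:5]=[CH:8]/C)c1ccccc1` and sulfur dioxide `O=[S:2]=O`. Now the bond changes. C8-S2 breaks and C6-S2 breaks, in the same step, and S2 ends up bonded to its two oxygens alone. C8-C5 rises to a double bond. C1-C6 rises to a double bond. C5-C1 drops to a single bond. On the product side C6 is a methylene end, and the C8-C5 double bond is drawn E, with the stereocentre at C8 gone. Both levels are run on one set of geometries, from B3LYP-D3(BJ)/def2-SVP; all energies are electronic energies in the gas phase; each reaction energy is taken between the separate, relaxed molecules of the two sides. At B3LYP-D3(BJ)/def2-SVP this step's reaction energy is 10.5 kcal/mol; at B3LYP-D3(BJ)/def2-TZVP it is 14.3 kcal/mol, a shift of +3.8 kcal/mol. Over 493 counted steps of this class, the same change of level shifts the reaction energy by +4.1 kcal/mol in the median, by +2.3 kcal/mol to +5.6 kcal/mol in eight of ten; among those counted, this step lies inside that span. With a further step of this class in hand, add 4.1 kcal/mol to the value at B3LYP-D3(BJ)/def2-SVP, and the result estimates its reaction energy at B3LYP-D3(BJ)/def2-TZVP, with a margin of 1.8 kcal/mol, as far as that span reaches from the median; that margin is on the change of level alone. Worked on this step, 10.5 kcal/mol plus 4.1 kcal/mol makes 14.6 kcal/mol; the value computed at B3LYP-D3(BJ)/def2-TZVP is 14.3 kcal/mol, a gap of 0.3 kcal/mol, inside the margin.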